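Look at the board with me; today's case is this one line: `COCC(=O)[N:9]=[S@@:6](C(C)C)[CH2:4][CH:1]=[CH2:5]>>COCC(=O)[N:9]([CH2:5][CH:1]=[CH2:4])[S:6]C(C)C`.

The first thing the forecaster thought was that this step should be strongly downhill. As drawn, from left to right, this step is a [2,3] rearrangement of an allyl sulfilimine to an N-allyl sulfenamide.

Read the left side with care. S6 carries the isopropyl group, the allyl chain through C4, and a double bond to N9, and N9 bears the methoxyacetyl group. From C4 the chain runs on to C1, and C1 is double-bonded to the terminal carbon C5. Now the right side: N9 keeps its acyl group and its link to S6, and it has picked up C5. The isopropyl group stays on S6, and the methoxyacetyl group keeps all its bonds as drawn. What has to change? C5-N9 forms and C4-S6 breaks in the same step. C1-C4 rises to a double bond, and C5-C1 and S6-N9 each drop to a single bond. Trace those atoms round the drawing with your finger: S6, C4, C1, C5, N9, and back to S6. Keep them in view, for you will need them again.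

Give it a moment yourself, with nothing but the drawing in front of you. What would somebody say next who has only these structures? The forecaster reasoned that the bonds would reorganise in a closed loop with good orbital overlap. The barrier was expected to allow the step to proceed near room temperature. A strongly downhill step should also have a transition state that resembles the reactant more than the product. And the two bonds? The forecaster expected C4-S6 to be stretched well beyond its normal length but not fully severed. It expected the new C5-N9 contact to be still long. In the forecaster's view that combination should place the transition state on the early side.

Now open the calculation. The level is ωB97M-V/def2-TZVP//B3LYP-D3(BJ)/def2-SVP in the gas phase, the energies are given in electronic energy and a barrier is counted from the reactant at its lowest located minimum, unless something else is named.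

How high is the climb? The barrier in electronic energy above the reactant at its lowest located minimum in the gas phase, always with the saddle point and the minima on both sides as optimised at B3LYP-D3(BJ)/def2-SVP, comes to 16.9 kcal/mol at B3LYP-D3(BJ)/def2-SVP, 18.6 kcal/mol at B3LYP-D3(BJ)/6-31G(d), 23.2 kcal/mol at M06-2X/def2-TZVP, 23.2 kcal/mol at ωB97X-D/def2-TZVP and 23.9 kcal/mol at ωB97M-V/def2-TZVP. The blind forecast of 19.0 kcal/mol for the barrier in electronic energy above the reactant at its lowest located minimum at ωB97M-V/def2-TZVP//B3LYP-D3(BJ)/def2-SVP in the gas phase came out 4.9 kcal/mol too low.

And the two ends of the path? Set them side by side and you have a reaction energy of -19.6 kcal/mol between the reactant and the product, each at its lowest located minimum, in electronic energy at ωB97M-V/def2-TZVP//B3LYP-D3(BJ)/def2-SVP in the gas phase.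

Now to the geometry, and take the breaking bond to begin with. The path opens with C4-S6 measuring 1.87 Å at the reactant end of the path. Next comes C4-S6 measuring 2.22 Å at the transition state. The forecast of 2.40 Å for C4-S6 came out 0.18 Å too long.

Turn to the other contact. The path ends with C5-N9 measuring 1.48 Å at the product end of the path. On the way there you pass C5-N9 measuring 2.33 Å at the transition state. The forecast of 2.20 Å for C5-N9 came out 0.13 Å too short, which counts as a hit.

What does the motion across the saddle look like? The calculation assigns it a single imaginary frequency of 225i cm-1. C5-N9 makes up 52% of the stretching of the two forming and breaking bonds in the imaginary mode, and C4-S6 makes up 48% of the stretching of the two forming and breaking bonds in the imaginary mode. The path has a single stage.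

Now the charges and the bond orders. The bond orders are of Wiberg's kind, in the IAO basis and the charges are IAO charges, at B3LYP-D3(BJ)/def2-SVP. Write the charges in two columns in your notes, with the reactant on the left and the transition state on the right. For S6 you enter 0.83 e on S6 at the reactant end of the path and 0.64 e on S6 at the transition state. For N9 you enter -0.70 e on N9 at the reactant end of the path and -0.59 e on N9 at the transition state. The carbon bound to sulfur gives -0.35 e on C4 at the reactant end of the path and -0.29 e on C4 at the transition state. The terminal carbon gives -0.25 e on C5 at the reactant end of the path and -0.19 e on C5 at the transition state.

How far have the bonds themselves come? Take your time here, and read each value along with the atoms it belongs to. The two reacting contacts have a C5-N9 bond order of 0.23 and a C4-S6 bond order of 0.52. Inside the allyl chain you find a C1-C4 bond order of 1.32 and a C5-C1 bond order of 1.62. C5-N9 has made 22% of its change in bond order, and C4-S6 has made 40% of its change in bond order. The two forming and breaking bonds have made 31% of their change in bond order on average. At the transition state, C4-S6 is further along than C5-N9.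

Where does that leave the saddle point along the path? The blind forecast that the transition state would be early holds: the saddle point is early.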